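I start with the bonds in this reaction: `CC(=O)N[c:2]1o[cH:5][cH:3][cH:4]1.c1cc(C[CH:6]=[O:8])co1>>CC(=O)N[C@@:2]12O[C@@H:5]([CH:3]=[CH:4]1)[O:8][C@H:6]2Cc1ccoc1`. C2-C6 has to form, and C5-O8 has to form. C6-O8 drops to a single bond. C2-C4 and C3-C5 drop to single bonds, and C4-C3 rises to a double bond. The ring oxygen stays on C2 and C5. I count the reacting atoms: C2, C4, C3, C5, O8, C6, a ring of six at the transition state.

That drawing is the acetamido member, with `CC(=O)N[c:2]1[cH:4][cH:3][cH:5]o1` as the ring partner. The aldehyde `[O:8]=[CH:6]Cc1ccoc1` is the same in all four members. The other three differ in one place. The ring partner is `CS[c:2]1[cH:4][cH:3][cH:5]o1` in the methylthio member, `Br[c:2]1[cH:4][cH:3][cH:5]o1` in the bromo member and `CO[c:2]1[cH:4][cH:3][cH:5]o1` in the methoxy member. Every time, the group stands on C2, a reacting atom, the one that takes C6. C5 bears a hydrogen in all four.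

How do I sort them? By the atom joined to C2: nitrogen in acetamido, sulfur in methylthio, bromine in bromo, oxygen in methoxy. Methylthio and methoxy make a pair, each with a methyl group on that atom. Acetamido has a hydrogen and a carbonyl carbon on its nitrogen. The bromine bears nothing else.

Two questions are open. How high is the barrier in each member? Which other quantity moves from member to member along with it? I fix the frame for the energies now. The setting, unless another is named: electronic energy, ωB97M-V/def2-TZVP//B3LYP-D3(BJ)/def2-SVP, the gas phase, with a barrier measured from the separated molecules.

I go to the climb for each group on C2. In the calculation, in rising order of the barrier in electronic energy above the separated molecules at ωB97M-V/def2-TZVP//B3LYP-D3(BJ)/def2-SVP in the gas phase: the acetamido member, 20.5 kcal/mol; the bromo member, 22.2 kcal/mol; the methylthio member, 24.3 kcal/mol, and the methoxy member, 24.5 kcal/mol, about the same. Those values span a range of 4.0 kcal/mol between the lowest and the highest value of the barrier in electronic energy above the separated molecules at ωB97M-V/def2-TZVP//B3LYP-D3(BJ)/def2-SVP in the gas phase in the series.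

Next I take the energy of the whole step, and I set its order beside the one I just wrote down. In rising order of the reaction energy in electronic energy between the separate, relaxed molecules of the two sides at ωB97M-V/def2-TZVP//B3LYP-D3(BJ)/def2-SVP in the gas phase: the bromo member, -1.7 kcal/mol, and the methoxy member, -1.7 kcal/mol, and the acetamido member, -1.4 kcal/mol, about the same; the methylthio member, 0.6 kcal/mol.

Now I turn to the bonds themselves. The bond orders are of Wiberg's kind, in the IAO basis, at B3LYP-D3(BJ)/def2-SVP. Which of the two new bonds has come further? At the transition state of the acetamido member, C2-C6 is further along than C5-O8. In numbers, C2-C6 stands at 62% of its change in bond order at the transition state of the acetamido member, and C5-O8 stands at 40% of its change in bond order. I move to sulfur on C2. C2-C6 is further along than C5-O8 at the transition state of the methylthio member. I move to bromine. At the transition state of the bromo member, C2-C6 is further along than C5-O8. With oxygen on C2, C2-C6 stands at 58% of its change in bond order at the transition state of the methoxy member, and C5-O8 stands at 42% of its change in bond order.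

How evenly do the two bonds change? The calculation gives a synchronicity of 0.85 at the transition state of the methoxy member and a synchronicity of 0.77 at the transition state of the bromo member. Beside these stand a synchronicity of 0.79 at the transition state of the acetamido member and a synchronicity of 0.80 at the transition state of the methylthio member.

One question remains: where on the path does the saddle point stand? The transition state is central in all four members.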